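`CC(=O)[N-:9]/[N+:2](C)=[N:5]/C.C[C:6]([N+](=O)[O-])=[CH2:7]>>CC(=O)[N:9]1[N:2](C)[N:5](C)[CH2:7][C@@:6]1(C)[N+](=O)[O-]`

`C/[N:5]=[N+:2](\C)[N-:9]C(=O)C(F)(F)F.C[C:6]([N+](=O)[O-])=[CH2:7]>>C[N:5]1[N:2](C)[N:9](C(=O)C(F)(F)F)[C@@:6](C)([N+](=O)[O-])[CH2:7]1`

The pair shown is made of two reactions of a single class: from left to right as drawn, a 1,3-dipolar cycloaddition of an azimine to an alkene each time.

Same in both the acetyl member and the trifluoroacetyl member: the alkene partner and the three-nitrogen chain it meets. On the left-hand side of each reaction stand two molecules. One is the azimine, a chain of N9, N2 and N5 with a methyl group on N2 and another on N5, a formal negative charge on N9, a formal positive charge on N2, and a double bond between N2 and N5. The other is the alkene, with a double bond between C6 and C7; C6 carries a methyl group and a nitro group, and C7 is a methylene end. On the right-hand side stands one molecule, a five-membered ring of N9, N2, N5, C7 and C6. The right-hand side has two bonds that the left-hand side lacks: N5-C7 and N9-C6. N5-N2 drops to a single bond, C7-C6 drops to a single bond, and the formal charges on N9 and N2 are gone. The one group that changes is the acyl group: acetyl in the acetyl member, trifluoroacetyl in the trifluoroacetyl member. On both sides it stands directly on N9, an atom that takes a new bond. The three fluorines of the trifluoroacetyl member sit further off, on the carbon beyond the carbonyl carbon, where the acetyl member has three hydrogens.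

Neither the kind of energy nor the level changes: each number is an electronic reaction energy at B3LYP-D3(BJ)/def2-SVP; one definition serves both members: right-hand side less left-hand side, taken between the separate, relaxed molecules of the two sides; lower means more negative or less positive, and a lower member is named only where the two differ by more than 1.0 kcal/mol; in the solvent model no structure is relaxed again: reactants and products stand as optimised in the gas phase.

Taken in the gas phase, the reaction energy is -48.9 kcal/mol in the acetyl member's case and -46.7 kcal/mol in the trifluoroacetyl member's; the difference comes to 2.2 kcal/mol, and the lower value belongs to the acetyl member.

In a conductor-like polarizable continuum model of toluene the acetyl member shows a reaction energy of -45.5 kcal/mol, the trifluoroacetyl member one of -42.2 kcal/mol, so that the acetyl member lies 3.3 kcal/mol lower.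

Subtracting the acetyl member's reaction energy from the trifluoroacetyl member's gives the energy of a formal exchange: the trifluoroacetyl member's reaction forwards, the acetyl member's backwards.

From the gas phase to the conductor-like model of toluene, +3.4 kcal/mol is the shift of the acetyl member's reaction energy and +4.5 kcal/mol that of the trifluoroacetyl member's; that takes the difference from +2.2 kcal/mol to +3.3 kcal/mol: a change of 1.1 kcal/mol.

For this class the count runs over 289 pairs, which draw on 214 reactions: by size, reaction energies shift by 3.3 kcal/mol in the median and differences change by 0.5 kcal/mol; eight in ten differences change by no more than 0.9 kcal/mol; ranking is possible in the gas phase for 224 pairs: in the conductor-like model of toluene the ranking comes out the same in 207, opposite in none, too close to call in 17; that count includes this pair.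

On a further pair from this class, estimate the difference in the conductor-like model of toluene by the one in the gas phase; eight times out of ten the two lie within 0.9 kcal/mol; in 207 of the 224 ranked pairs the lower member stays the same; the 0.5 kcal/mol of a difference compares with 3.3 kcal/mol for a reaction energy on its own: at least double; the 0.9 kcal/mol reflects how the differences scatter, not how accurate the continuum model is.

This pair: a change of 1.1 kcal/mol in the difference, outside the 0.9 kcal/mol that covers eight pairs in ten; and the acetyl member keeps the lower reaction energy from the gas phase to the conductor-like model of toluene.

How often such an estimate holds was counted on some computed cases of the class; for further cases it may hold less often.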